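`FC(F)[CH2:5][OH:3].C1C[C:1](=[O:6])C1>>FC(F)[CH:5]=[O:3].C1C[CH:1]([OH:6])C1`

`c1coc([CH2:5][OH:3])n1.C1C[C:1](=[O:6])C1>>c1coc([CH:5]=[O:3])n1.C1C[CH:1]([OH:6])C1`

Taken from left to right as drawn, the one reaction is an uncatalysed transfer of two hydrogens from an alcohol to a carbonyl group and so is the other.

Both reactions share one partner: the difluoromethyl member and the oxazol-2-yl member each have cyclobutanone on the left-hand side, with C1 as its carbonyl carbon and O6 as its carbonyl oxygen, and cyclobutanol on the right-hand side. The other molecule on the left-hand side is a primary alcohol in each member. Its carbon C5 carries the hydroxyl oxygen O3 and the hydrogen H5, and O3 carries the hydrogen H3. On the right-hand side of each member, that molecule is an aldehyde, with C5 as its carbonyl carbon and O3 as its carbonyl oxygen. The right-hand side has two bonds that the left-hand side lacks, H5-C1 and H3-O6, and H5-C5 and O3-H3 are gone. C5-O3 rises to a double bond, and C1-O6 drops to a single bond. The one group that is changed stands on C5, an atom whose bonds change, on both sides of each reaction. It is a difluoromethyl group in the difluoromethyl member. In the oxazol-2-yl member it is an oxazol-2-yl ring, bonded to C5 through the ring carbon that lies between the ring oxygen and the ring nitrogen.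

A difference of 1.0 kcal/mol or less is too close to call; above that, the lower reaction energy is the more negative or less positive one; the four numbers rest on the structures optimised at B3LYP-D3(BJ)/def2-SVP; right-hand side less left-hand side, taken between the separate, relaxed molecules of the two sides: that is either member's reaction energy; neither the kind of energy nor the medium changes: each number is an electronic reaction energy in the gas phase.

For the reaction energy at B3LYP/def2-SVP the calculation returns 13.6 kcal/mol for the difluoromethyl member and 6.0 kcal/mol for the oxazol-2-yl member; the oxazol-2-yl member's reaction energy is the lower of the two, by 7.6 kcal/mol.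

The difluoromethyl member's reaction energy at B3LYP-D3(BJ)/def2-SVP amounts to 13.3 kcal/mol, the oxazol-2-yl member's to 5.9 kcal/mol; the difference comes to 7.4 kcal/mol, and the lower value belongs to the oxazol-2-yl member.

Subtracting the difluoromethyl member's reaction energy from the oxazol-2-yl member's gives the energy of a formal exchange: the oxazol-2-yl member's reaction forwards, the difluoromethyl member's backwards.

The difluoromethyl member's reaction energy shifts by -0.3 kcal/mol between B3LYP/def2-SVP and B3LYP-D3(BJ)/def2-SVP; the oxazol-2-yl member's shifts by -0.1 kcal/mol; the difference between the two changes by 0.2 kcal/mol, from -7.6 kcal/mol to -7.4 kcal/mol.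

From 225 reactions of this class 249 pairs were formed and counted: signs aside, the median is 0.6 kcal/mol for a reaction energy's shift and 0.2 kcal/mol for a difference's change, and 0.4 kcal/mol bounds the change in eight pairs out of ten; for the 162 pairs that can be ranked at B3LYP/def2-SVP, the ranking at B3LYP-D3(BJ)/def2-SVP is the same in 152, reversed in none and too close to call in 10; this pair was itself counted.

If a further pair from the class is to be judged, no correction is applied: the difference at B3LYP/def2-SVP is taken over at B3LYP-D3(BJ)/def2-SVP, and eight times out of ten that misses by 0.4 kcal/mol or less; of the 162 ranked pairs the ranking survives in 152; single reaction energies are shifted at least twice as much, 0.6 kcal/mol against 0.2 kcal/mol in the median; what is measured is the change of level, not the error of either level.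

For this pair the rule is off by 0.2 kcal/mol, a miss within the 0.4 kcal/mol that covers eight pairs in ten; and the oxazol-2-yl member keeps the lower reaction energy from B3LYP/def2-SVP to B3LYP-D3(BJ)/def2-SVP.

How often such an estimate holds was counted on some computed cases of the class; for further cases it may hold less often.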